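`CC(=O)/[CH:1]=[N+:9](\C)[CH2-:3].CO[C:7](C)=[CH2:5]`

Two bonds have to be made here, C1-C7 and C3-C5, and none has to be broken, as drawn in `CC(=O)/[CH:1]=[N+:9](\C)[CH2-:3].CO[C:7](C)=[CH2:5]>>CO[C@@:7]1(C)[C@@H:1](C(C)=O)[N:9](C)[CH2:3][CH2:5]1`.

As drawn, from left to right, this step is a 1,3-dipolar cycloaddition of an azomethine ylide to an alkene.

Notes for later use, starting with the ylide `[CH2-:3]/[N+:9](C)=[CH:1]/C(C)=O`: its three-atom chain runs C1, N9, C3. C1 is a carbon with one hydrogen and an acetyl group on it, joined to N9 by a double bond. N9 carries a methyl group and the formal positive charge. C3 is a methylene carbon with the formal negative charge, singly bonded to N9. The alkene `[CH2:5]=[C:7](C)OC` has its double bond between C5 and C7. C5 is the bare methylene end, and C7 carries a methoxy group and a methyl group. The pairing matters for the substitution pattern: the acetyl-bearing end of the ylide meets the carbon with the methoxy group, and the two methylene carbons meet each other. C7-C5 drops to a single bond, and so does C1-N9. New in the product `CO[C@:7]1(C)[CH2:5][CH2:3][N:9](C)[C@@H:1]1C(C)=O` is a five-membered ring with N9 in it. The formal charges are gone, N9 is a neutral amine nitrogen, C7 bears no hydrogen, and C1 and C7 are both stereocentres.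

Both barriers count from the separated molecules, at B3LYP-D3(BJ)/def2-SVP, with geometries and harmonic frequencies of that level, as ideal gases at 298.15 K and 1 atm each; in this class two molecules meet at the saddle point. The path computed for this step runs through the exo saddle point, though the endo one is lower in energy. Endo and exo go by the alkene's methyl group here, and not by its ether group. Zero-point energy, thermal enthalpy and entropy all change on the way up; the first two changes, and minus the temperature times the third, make the electronic barrier a free energy of activation. This step's barrier goes from 4.8 kcal/mol in electronic energy to 18.9 kcal/mol in free energy: by +14.1 kcal/mol. Two molecules become one unit at the saddle point, so free motion turns into vibration: the entropy term alone comes to +13.3 kcal/mol. A median correction of +14.3 kcal/mol comes from 170 counted steps of the class; the range +13.3 kcal/mol to +15.2 kcal/mol covers four of five; the step told here lies inside that range. The rule to carry over: electronic barrier plus 14.3 kcal/mol gives the barrier in free energy, within 1.0 kcal/mol for at least four in five counted steps. Applied here the rule yields 19.1 kcal/mol, the calculation 18.9 kcal/mol; that leaves 0.2 kcal/mol, which is inside the margin.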